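Read off the drawing of `O[C:4](O)=[O:2].N[CH:1]=[CH2:8]>>N[CH:1]1[O:2][C:4](O)(O)[CH2:8]1`: an amino group sits on C1, C8 next to it is an unsubstituted methylene end, and two hydroxyl groups sit on C4, the carbon that carries O2 as its carbonyl oxygen.

A class here gathers steps in which the same bonds change; in this step a carbon-carbon bond forms, a carbon-oxygen bond forms, a carbon-carbon double bond becomes a single bond and a carbon-oxygen double bond becomes a single bond; its fellow members are steps that start from two molecules, from a public data set, recomputed here. Membership goes by the changing bonds and by which of them share an atom, not by what else the molecules bear; the largest member has 10 non-hydrogen atoms.

One molecule is carbonic acid: a single carbon, C4, with the two hydroxyl groups and the double bond to O2, and O2 bonded to nothing else. The other is vinylamine: two carbons, C1 and C8, joined by a double bond, with C1 holding one hydrogen besides the nitrogen and C8 holding two hydrogens. Two bonds form between the molecules. C4-C8 forms between the acid carbon and the methylene end. O2-C1 forms between the carbonyl oxygen and the carbon that bears the amino group. C1-C8 drops to a single bond, and C4-O2 drops to a single bond. The product holds a new four-membered ring with O2 as its one oxygen: C1 now bears the amino group, a hydrogen, O2 and C8, and C4 bears both hydroxyl groups, O2 and C8.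

In this class two molecules meet at the saddle point; its barriers here are measured from the separated molecules, at B3LYP-D3(BJ)/def2-SVP, gas phase, on that level's own geometries and harmonic frequencies. At absolute zero the vibrations still hold energy, the zero-point energy; its change up to the saddle point corrects the electronic barrier. This step's barrier goes from 37.6 kcal/mol in electronic energy to 38.2 kcal/mol with zero-point energy: by +0.6 kcal/mol. The class is counted over 181 steps: their median correction is +1.0 kcal/mol, and four in five of them fall between +0.1 kcal/mol and +2.0 kcal/mol; the step told here lies inside that range. With 1.0 kcal/mol added, the electronic barrier met the barrier with zero-point energy within 1.0 kcal/mol in at least four of five counted steps; the same serves for a further step of the class. This step's own sum, 38.6 kcal/mol, misses the computed 38.2 kcal/mol by 0.4 kcal/mol: inside the margin.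

How often such an estimate holds was counted on some computed cases of the class; for further cases it may hold less often.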